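Read off the drawn reactant `[H]/N=[C:1](/C)[CH2:3][NH:9][OH:8]`, the reacting atoms stand in a chain. C1 is an imine carbon that bears a methyl group and the imino nitrogen. C3, a methylene carbon, is bonded to C1 on one side and to N9 on the other. N9 carries one hydrogen and the hydroxyl oxygen O8. The products are `[NH:9]=[CH2:3]` and `[H]/N=[C:1](\C)[OH:8]`. Between the two drawings C1-O8 forms, while C3-C1 breaks and N9-O8 breaks. C3-N9 rises to a double bond. The hydroxyl group is thus bonded to N9 in the reactant and to C1 in the product, and the molecule is divided into two.

The forecaster reasoned that a compact cyclic array of this kind should be costly, because the orbitals would align poorly and a strong carbon-carbon bond would have to be severed. It reasoned that the weak, polar nitrogen-oxygen bond should yield readily, with the lone pair on N9 expected to feed the new double bond to C3. The forecaster thought that donation from the imino nitrogen and the methyl group should help C1 to accept the oxygen, so that the barrier was expected to be high but below the worst cases of such exchanges. The forecaster judged the nitrogen-oxygen bond to be the softer of the two breaking bonds, and it therefore expected N9-O8 to be further advanced than C3-C1 at the transition state. The carbon-carbon distance was nonetheless expected to be the greater of the two in absolute terms.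

The energies are electronic energies at B3LYP-D3/TZVP in the gas phase, each side as the set optimised it, each molecule on its own: the energies and the saddle point come from the RGD1 data set, which assigned the saddle point to this reaction with a trained classifier and reports no path followed from it at a DFT level. Ours are the bond orders (Wiberg, IAO basis) and the IAO charges, at B3LYP-D3(BJ)/def2-SVP on the set's geometries.

At the saddle point the reacting atoms C1, C3, N9 and O8 form a ring of four atoms, and the optimised structure has 1.84 Å for C1-O8 and 1.83 Å for C3-C1 and 1.96 Å for N9-O8 at the transition state. The forecast that C3-C1 would be longer than N9-O8 does not hold. For the carbon-carbon separation, the forecast of 2.10 Å for C3-C1 is 0.27 Å longer than the calculated value. The forecast of 1.90 Å for N9-O8 is 0.06 Å shorter than the calculated value and counts as a hit. How far has each bond changed in this picture? By the bond orders, C3-C1 has made 42% of its change in bond order, and N9-O8 has made 53% of its change in bond order. For the forming bond, C1-O8 has made 43% of its change in bond order. As to the two breaking bonds set against each other, the blind forecast that N9-O8 would be further along than C3-C1 at the transition state has the numbers leaning in its favour: they put N9-O8 ahead, though not by enough on every measure for a firm call. On the position of the saddle point between the two sides, the transition state is central.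

How high does this four-membered arrangement stand? The calculation finds a barrier above the reactant that comes to 61.4 kcal/mol. On that height, the blind forecast of 45.0 kcal/mol for the barrier lies 16.4 kcal/mol under the calculated value. The comparison of the two sides yields a reaction energy that comes to -25.8 kcal/mol. The way back has a reverse barrier of 87.1 kcal/mol above the separate products.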